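Take the step `CC[N:5](/[CH:9]=[N:1]/c1ccoc1)[C:6](C)=O>>CC/[N:5]=[CH:9]/[N:1](c1ccoc1)[C:6](C)=O`. The bond C6-N1 has to form and the bond C6-N5 has to break. In the same step, N5-C9 rises to a double bond and C9-N1 drops to a single bond. The carbonyl carbon C6, with its methyl group and its oxygen, starts on N5, which also bears the ethyl group, and ends on N1, which also bears the furan ring.

As drawn, from left to right, this step is a 1,3-shift of an acyl group between the two nitrogens of an amidine.

The saddle point of this shift and the minima on both sides were optimised at B3LYP-D3(BJ)/def2-SVP, and each of the other levels is a single point on those geometries. How high is the barrier at the level of the geometry, and what do the other levels make of the same saddle point?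

Start with the level of the geometry. The setting, unless another is named: electronic energy, B3LYP-D3(BJ)/def2-SVP, the gas phase, with a barrier measured from the reactant at its lowest located minimum. For the passage of C6 from N5 to N1, the calculation finds a barrier of 41.2 kcal/mol at B3LYP-D3(BJ)/def2-SVP in the gas phase, in electronic energy, above the reactant at its lowest located minimum.

What comes out with the same functional and another basis set? On those geometries, the result is a barrier of 40.8 kcal/mol at B3LYP-D3(BJ)/def2-TZVP//B3LYP-D3(BJ)/def2-SVP in the gas phase, in electronic energy, above the reactant at its lowest located minimum.

And with another functional and another basis set as well? On the same geometries, the result is a barrier of 44.0 kcal/mol at M06-2X/6-311+G(d,p)//B3LYP-D3(BJ)/def2-SVP in the gas phase, in electronic energy, above the reactant at its lowest located minimum.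

Where does the product lie against the reactant? The level of the geometry returns a reaction energy of 6.6 kcal/mol at B3LYP-D3(BJ)/def2-SVP in the gas phase, in electronic energy, between the reactant and the product, each at its lowest located minimum. Next comes a reaction energy of 5.8 kcal/mol at B3LYP-D3(BJ)/def2-TZVP//B3LYP-D3(BJ)/def2-SVP in the gas phase, in electronic energy, between the reactant and the product, each at its lowest located minimum, and then a reaction energy of 5.7 kcal/mol at M06-2X/6-311+G(d,p)//B3LYP-D3(BJ)/def2-SVP in the gas phase, in electronic energy, between the reactant and the product, each at its lowest located minimum.

How far apart do the barriers stand, each taken against the level of the geometry? The change of basis set comes up for comparison here. From B3LYP-D3(BJ)/def2-SVP to B3LYP-D3(BJ)/def2-TZVP//B3LYP-D3(BJ)/def2-SVP the barrier, counted from the reactant at its lowest located minimum, moves by 0.4 kcal/mol: the two values count as about the same; both barriers are in electronic energy in the gas phase. The remaining level goes against the same reference: from B3LYP-D3(BJ)/def2-SVP to M06-2X/6-311+G(d,p)//B3LYP-D3(BJ)/def2-SVP the barrier, counted from the reactant at its lowest located minimum, rises by 2.8 kcal/mol; both barriers are in electronic energy in the gas phase.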